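The groups next to the metal come first, and the whole step reads as follows: `[Cu:2]<-1([B:5]2OCCO2)(<-[P:1](C(C)C)(C(C)C)C(C)C)<-[CH:4](CCCN2C[C@@H](CCC2)/C=C/c2ccccc2)=[CH2:3]1>>[Cu:2](<-[P:1](C(C)C)(C(C)C)C(C)C)[C@H:4](CCCN1C[C@@H](CCC1)/C=C/c1ccccc1)[CH2:3][B:5]1OCCO1`. In the starting complex Cu2 carries triisopropylphosphine and a boryl group. The phosphine attaches through P1, and the boryl group attaches through B5, which belongs to a dioxaborolane ring. The remaining neighbour of Cu2 is the alkene C4-C3, held side-on. C3 is its unsubstituted end, a methylene carbon, while C4 bears a propyl tether that ends at the nitrogen of a piperidine ring. That ring carries a styryl group on a stereocentre. Cu2 has no bond to the nitrogen or the styryl group in the drawing, and the ring stereocentre is carried unchanged to the end structure. The change drawn is an insertion of an alkene into a copper-boron bond that leaves copper on the inner carbon. In the drawing C3-B5 forms, and Cu2-B5 and Cu2-C3 break. The end structure is an alkyl copper phosphine complex: Cu2 keeps P1 and sits on C4, now a stereocentre, and B5 with its ring sits on C3. The source of both energies and geometries is the neural network potential OrbMol v2; OrbMol v2 aims to copy ωB97M-V/def2-TZVPD, and a small network taught at this level on similar steps corrected energies and geometries alike. What of the reverse placement of metal and boron on the alkene? The direction of addition was set by the drawing and not found by the calculation, and the direction with Cu2 on C3 is not part of this account. Does anything else in the molecule react, such as the styryl alkene or the piperidine nitrogen? No other reactive group of the molecule was tested. Which spin state applies along the path? The complex was taken as a singlet at all three points. And how far along is the new carbon-boron link at the top of the path? No length is given for C3-B5 in the transition state, where the method is less sure. The shape at the three points can now be read, and the breaking links come first. Cu2-B5 passes from 2.04 Å in the first minimum to 2.07 Å at the transition state. Cu2-C3 goes from 2.04 Å through 2.01 Å at the saddle point to 2.96 Å. The carbon framework and the phosphine follow. Cu2-C4 reads 1.99 Å at the saddle point, against 2.14 Å in the first minimum and 1.96 Å in the second minimum. C4-C3 passes from 1.38 Å in the first minimum to 1.48 Å at the transition state and to 1.55 Å in the second minimum. Cu2-P1 goes from 2.28 Å in the first minimum to 2.19 Å in the transition state and to 2.22 Å in the second minimum. Last comes the new link. In the second minimum C3-B5 is 1.55 Å. The energies complete the picture. Gas-phase electronic energy is meant, counted from the starting minimum. The path passes over a saddle point 11.8 kcal/mol above the start. The path started from one initial conformer. The second minimum sits 22.2 kcal/mol below the first. The profile ends with a barrier of 34.0 kcal/mol for the way back.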